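What can the structures of this step tell us, atom by atom? Start with the groups at the reacting atoms in `CC(C)(F)[C:6]#[CH:9].C[BH:1]C>>CC(C)(F)[C:6](=[CH2:9])[B:1](C)C`. C6 is an alkyne carbon and bears a saturated carbon that carries fluorine and two methyl groups; C9, at the other end of the triple bond, bears one hydrogen; B1 bears two methyl groups and H1. As drawn, from left to right, this step is a hydroboration of an alkyne by a free monomeric borane, boron and hydrogen adding to one side over four centres. On the left stand two molecules, a terminal alkyne with its fluorinated carbon and dimethylborane, whose boron has three bonds. On the right stands one molecule, an alkenylborane. The new bonds are C6-B1 and C9-H1. The bond B1-H1 is gone: H1 passes from B1 to C9. C6-C9, triple on the left, is drawn double on the right. On the product side, C6 bears boron beside the fluorinated carbon, and C9 is a methylene end with two hydrogens. One set of geometries, optimised at B3LYP-D3(BJ)/def2-SVP, serves both levels; the energies are electronic, in the gas phase; each reaction energy is taken between the separate, relaxed molecules of the two sides. This step's reaction energy reads -48.0 kcal/mol at B3LYP/def2-SVP and -54.9 kcal/mol at B3LYP-D3(BJ)/def2-SVP; the shift is -6.9 kcal/mol. Over 104 counted steps of this class, the shift has its median at -5.3 kcal/mol; -8.0 kcal/mol to -4.2 kcal/mol holds eight of ten; this step is among those counted and lies inside that span. As to a further step of the class, take 5.3 kcal/mol off the value at B3LYP/def2-SVP, and the result estimates its reaction energy at B3LYP-D3(BJ)/def2-SVP, give or take 2.7 kcal/mol, that span's farthest reach from its median; the margin tells how well the one level can stand in for the other in this class, not how accurate either is. Worked on this step, -48.0 kcal/mol less 5.3 kcal/mol makes -53.3 kcal/mol; the value computed at B3LYP-D3(BJ)/def2-SVP is -54.9 kcal/mol; the difference, 1.6 kcal/mol, is inside the margin.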